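`Fc1ccc([CH2:9]/[CH:1]=[CH:2]\[CH:6]=[CH:4]/[CH:10]=[CH2:5])cc1>>Fc1ccc(/[CH:9]=[CH:1]/[CH:2]=[CH:6]\[CH:4]=[CH:10]/[CH3:5])cc1`

`c1coc([CH2:9]/[CH:1]=[CH:2]\[CH:6]=[CH:4]/[CH:10]=[CH2:5])n1>>c1coc(/[CH:9]=[CH:1]/[CH:2]=[CH:6]\[CH:4]=[CH:10]/[CH3:5])n1`

Read from left to right, both reactions drawn here are of one class: each is a [1,7]-sigmatropic hydrogen shift.

The 4-fluorophenyl member and the oxazol-2-yl member share one open chain of seven carbons, in the order C9, C1, C2, C6, C4, C10, C5. In each reactant C9 is a saturated carbon bearing H9, and C1-C2, C6-C4 and C10-C5 are drawn as the three double bonds of a conjugated triene that ends in a methylene group at C5. In each reaction the H9-C5 bond forms and the H9-C9 bond breaks in the same step, so the hydrogen passes from one end of the chain to the other. C9-C1 rises to a double bond, as do C2-C6 and C4-C10, while C1-C2, C6-C4 and C10-C5 each drop to a single bond. The one change between the members is the group on C9, the atom whose bond to H9 breaks. The 4-fluorophenyl group is a six-membered carbon ring with fluorine para to the point of attachment. The oxazol-2-yl group is a five-membered ring holding one oxygen and one nitrogen, attached through the carbon between them. No bond of either ring forms or breaks as drawn. Each product is a conjugated triene with a methyl end at C5 and the group on the double-bonded carbon C9.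

The numbers compared are barriers at B3LYP-D3(BJ)/def2-SVP in the gas phase; a barrier means, for both members, the height above the reactant at its lowest located minimum; no lower barrier is named where the two lie within 1.0 kcal/mol; no structure is optimised anew for the other kind of energy: geometries and harmonic frequencies are those of B3LYP-D3(BJ)/def2-SVP; to get the zero-point-corrected energy, the harmonic vibrations' zero-point energy is added to the electronic energy.

In electronic energy one finds a barrier of 18.2 kcal/mol for the 4-fluorophenyl member and of 17.1 kcal/mol for the oxazol-2-yl member; the oxazol-2-yl member's is the lower by 1.1 kcal/mol.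

For the 4-fluorophenyl member the barrier in the zero-point-corrected energy is 15.6 kcal/mol, for the oxazol-2-yl member it is 14.4 kcal/mol: the oxazol-2-yl member has the lower barrier, by 1.2 kcal/mol.

Between electronic energy and the zero-point-corrected energy the two barriers move by -2.6 kcal/mol (the 4-fluorophenyl member) and -2.7 kcal/mol (the oxazol-2-yl member); the gap between the two, counted as the oxazol-2-yl member's barrier less the 4-fluorophenyl member's, changes from -1.1 kcal/mol to -1.2 kcal/mol, by 0.1 kcal/mol.

Taking the counted pairs of the class together, 164 pairs of 66 reactions, a gap moves by 0.1 kcal/mol in the median where a barrier moves by 2.6 kcal/mol (sizes alone), and by 0.2 kcal/mol or less in eight pairs of ten; where the gap is called in electronic energy, in 102 pairs, the order holds in the zero-point-corrected energy in 97, turns in none and is too close to call in 5; this pair is one of those counted.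

With a further pair of the class in view, the gap in the zero-point-corrected energy is estimated as the gap in electronic energy, plus or minus 0.2 kcal/mol in eight cases of ten; the barriers themselves move at least twice as far: 2.6 kcal/mol in the median against 0.1 kcal/mol; how true the harmonic treatment is lies outside these numbers.

For this pair the gap's move is 0.1 kcal/mol: within the 0.2 kcal/mol that covers eight cases of ten; the oxazol-2-yl member has the lower barrier in electronic energy and in the zero-point-corrected energy alike: the order holds.

How often such an estimate holds was counted on some computed cases of the class; for further cases it may hold less often.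

The electronic barriers are better taken from ωB97M-V/def2-TZVP, which on the same geometries gives 25.2 kcal/mol for the 4-fluorophenyl member and 24.4 kcal/mol for the oxazol-2-yl member.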